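The forecaster thought of a four-center exchange on first sight of `C=[C:2]=[N:8]C.[H]/N=[C:3](/C)[O:6]C>>[H]/N=[C:3](/C)[N:8](C)[C:2](=C)[O:6]C`. I check the drawing before going on. Partner A is `[H]/N=[C:3](/C)[O:6]C`, which bears C3 and O6, and partner B is `C=[C:2]=[N:8]C`, which bears C2 and N8. C3 carries O6, a methyl group and the imino nitrogen. O6 carries a methyl group of its own. C2 stands between N8 and a methylene end, and N8 carries a methyl group. Two bonds must form, C3-N8 and O6-C2. One bond must break, C3-O6. N8-C2 drops to a single bond. The product keeps the imino nitrogen on C3 and has the methoxy group on C2.

Now the forecast. The forecaster reasoned that N8 would attack C3 and that O6 would move over to C2. It argued that a strong carbon-oxygen bond would have to break inside a ring of four atoms. The forecaster concluded that the barrier would stand above that of a simple addition, and that it would still be reachable. It reasoned that C3-N8 would be fairly short at the saddle point. It expected C3-O6 to be stretched and still unbroken. The forecaster judged that bond making and bond breaking would be comparably advanced, and that the transition state would lie in the middle of the path.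

Now I turn to the calculation. What follows is electronic energy at ωB97M-V/def2-TZVP on geometries from B3LYP-D3(BJ)/def2-SVP in the gas phase wherever nothing else is named, with each barrier counted from the complex of the two partners. I start with the climb. The calculation gives a 52.7 kcal/mol barrier in electronic energy above the complex of the two partners at ωB97M-V/def2-TZVP//B3LYP-D3(BJ)/def2-SVP in the gas phase. The blind forecast of 30.0 kcal/mol for the barrier in electronic energy above the complex of the two partners at ωB97M-V/def2-TZVP//B3LYP-D3(BJ)/def2-SVP in the gas phase lies 22.7 kcal/mol under the calculated value. The step as a whole comes with a reaction energy of -14.6 kcal/mol in electronic energy between the minima at the two ends of the path at ωB97M-V/def2-TZVP//B3LYP-D3(BJ)/def2-SVP in the gas phase.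

Next I go round the ring, one bond at a time. I start with the bond that forms on N8. The optimised structure has C3-N8 at 2.25 Å at the transition state. The forecast of 1.70 Å for C3-N8 is 0.55 Å shorter than the calculated value. For comparison I note C3-N8 at 1.40 Å at the product end of the path.

C3-O6 breaks in this step. The path takes it from C3-O6 at 1.36 Å at the reactant end of the path to C3-O6 at 1.65 Å at the transition state. The forecast of 1.85 Å for C3-O6 is 0.20 Å longer than the calculated value.

O6-C2 is the new bond on C2. I note O6-C2 at 1.51 Å and then O6-C2 at 1.36 Å at the product end of the path.

I want the electrons next. Bond orders are Wiberg bond orders in the IAO basis and charges are IAO charges, at B3LYP-D3(BJ)/def2-SVP. On N8 I read -0.23 e on N8 at the reactant end of the path and then -0.45 e on N8 at the transition state. On O6 I read -0.34 e on O6 at the reactant end of the path and then -0.20 e on O6 at the transition state. Between the two molecules, partner A has given up 0.36 e of charge at the transition state. The orbitals come next. The gap from the HOMO of partner A to the LUMO of partner B at B3LYP-D3(BJ)/def2-SVP, 7.3 eV, is larger than the gap from the HOMO of partner B to the LUMO of partner A at B3LYP-D3(BJ)/def2-SVP, 6.9 eV.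

Where does the saddle point stand? I take the bond orders one pair at a time. It carries a C3-N8 bond order of 0.19 at the transition state and an O6-C2 bond order of 0.75. Beside them I set a C3-O6 bond order of 0.59 and an N8-C2 bond order of 1.44. Now the distance covered by each bond. C3-N8 has covered 17% of the way to its product bond order. Then, O6-C2 has covered 73% of the way to its product bond order. And C3-O6 has covered 44% of the way to its product bond order. The three forming and breaking bonds have made 45% of their change in bond order on average. The blind forecast that the transition state would be central holds: the saddle point is central.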